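For the step `[H]/[C-:6]=[N+:4]1/N(O)C[C:2]1=C>>C=[C:2]1CN(O)[N:4]=[CH:6]1`, which bonds change, how far does the barrier move between two kinds of calculation, and what is to be allowed for on a next step of its class? The answer begins with the bonds: C2-C6 forms and C2-N4 breaks. Sorted by what happens to the bonds, this step stands with steps that start from one molecule, from a public data set, recomputed alike, in which likewise a carbon-carbon bond forms and a carbon-nitrogen bond breaks. The class takes in which changing bonds share an atom and leaves out all else in a structure; in size the members go up to 10 non-hydrogen atoms. The reactant is a four-membered ring of N4, a second nitrogen, a methylene carbon and C2. The second nitrogen carries a hydroxyl group and stands between N4 and the ring methylene carbon. C2 carries an exocyclic methylene group through a double bond. N4 bears a formal positive charge and is double-bonded to C6, which stands outside the ring. C6 bears one hydrogen and a formal negative charge. In the reactant, C2 and C6 are both bonded to N4, and C2 is the atom shared by the two changing bonds. The product `C=[C:2]1[CH:6]=[N:4]N(O)C1` is a neutral five-membered ring in which the new bond joins C2 to C6. C6 now stands between C2 and N4 as a ring member, with its hydrogen and a double bond to N4, and N4 bears no formal charge. Geometries from B3LYP-D3(BJ)/def2-SVP; on them electronic energies in the gas phase, barriers from the minimum at the reactant end of the path. From M06-2X/def2-TZVP to ωB97M-V/def2-TZVP this step's barrier goes from 42.1 kcal/mol to 41.9 kcal/mol: by -0.2 kcal/mol. Of its class 155 steps are computed alike: for them that move has a median of -0.4 kcal/mol, and eight of ten lie between -1.3 kcal/mol and +1.2 kcal/mol: this step lies inside that span. A small median move, -0.4 kcal/mol: the allowance is what to mind; what carries over to a next step computed alike is the barrier at M06-2X/def2-TZVP plus the class's median, with an allowance of 1.6 kcal/mol, as an estimate of the barrier at ωB97M-V/def2-TZVP: of the steps counted, eight of ten or more bear that out. Taken as it is, this step's barrier at M06-2X/def2-TZVP misses the one at ωB97M-V/def2-TZVP by 0.2 kcal/mol; once the median is added the distance is 0.2 kcal/mol (the sum: 41.7 kcal/mol): within the allowance. This step is one of the 155 steps counted.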